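What kind of step is this one, `[CH:5]#[N+:1][CH2-:7].C[C:8](C1OCCO1)=[CH2:4]>>C[C@@:8]1(C2OCCO2)[CH2:7][N:1]=[CH:5][CH2:4]1`?

The step drawn here, read from left to right, is a 1,3-dipolar cycloaddition of a nitrile ylide to an alkene.

Let us go through it slowly, and begin at the reactant end of the path, where the two partners are still the molecules drawn on the left. One partner is `[CH:5]#[N+:1][CH2-:7]`. Read its labels from left to right: C5 bears one hydrogen and is joined by a triple bond to N1; N1 bears the positive charge and is joined by a single bond to C7; C7 is a methylene carbon that bears the negative charge. So the three atoms C5, N1 and C7 form a chain.

The other partner is `C[C:8](C1OCCO1)=[CH2:4]`. Its double bond joins C8 to C4. C4 is a methylene end with two hydrogens, and C8 bears a methyl group and a ring substituent. That ring has five members, two oxygens and three carbons, and it stays untouched in the reaction as drawn.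

Now compare the left side with the right. The product as drawn is `C[C@@:8]1(C2OCCO2)[CH2:7][N:1]=[CH:5][CH2:4]1`. Two new bonds form: C5-C4 and C7-C8. C4-C8 drops to a single bond, and C5-N1 drops from a triple to a double bond. C8 now carries four carbon neighbours, and a new ring runs through C8, C7, N1, C5 and C4.

We need two conventions for the numbers. Unless something else is named, an energy here is an electronic energy at B3LYP-D3(BJ)/def2-SVP in the gas phase and a barrier is counted from the complex of the two partners. By bond order is meant the Wiberg bond order in the IAO basis, by charge the IAO charge.

Keep your eye on the atom pairs C5 and C4, and C7 and C8, where the new bonds form. 2% into the stretch of the path in which the bonds change, the electronic energy at B3LYP-D3(BJ)/def2-SVP in the gas phase stands at 5.8 kcal/mol above the complex of the two partners; C5-C4 is 2.77 Å long (bond order 0.07), C7-C8 is 2.86 Å long (0.04).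

Where does the transition state lie? 35% of the stretch of the path in which the bonds change lies before the transition state.

How high is the climb to that saddle point? The climb comes out as a 10.6 kcal/mol barrier at B3LYP-D3(BJ)/def2-SVP in the gas phase, in electronic energy, above the complex of the two partners. Right beside it stands an 11.8 kcal/mol barrier at ωB97M-V/def2-TZVP//B3LYP-D3(BJ)/def2-SVP in the gas phase, in electronic energy, above the complex of the two partners.

How far have the two forming bonds come there? The two forming bonds have made 24% of their change in bond order at the transition state, on average: by that measure (under 40% early, over 60% late) it is early; where it lies on the way, in per cent of the stretch, is another measure.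

The path runs in one stage.

Now look at C5-C4 and C7-C8 once more, beyond the saddle point. 99% into the stretch of the path in which the bonds change, the electronic energy at B3LYP-D3(BJ)/def2-SVP in the gas phase stands at 50.3 kcal/mol below the complex of the two partners; C5-C4 is 1.60 Å long (bond order 0.97), C7-C8 is 1.77 Å long (0.89). Note that the point at 99% of that stretch is not the path's end: its energy stands 14.6 kcal/mol above the minimum at the product end of the path. The calculation gives a -64.9 kcal/mol reaction energy at B3LYP-D3(BJ)/def2-SVP in the gas phase, in electronic energy, between the minima at the two ends of the path. B3LYP-D3(BJ)/def2-SVP puts this step's reaction energy too high: on the same geometries ωB97M-V/def2-TZVP gives -72.9 kcal/mol.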